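`C[C@H:1](Br)[C:2](=[O:8])[CH:9]=[N+:5]=[N-:7]`

Two groups flank the carbonyl carbon C2 of `C[C@H:1](Br)[C:2](=[O:8])[CH:9]=[N+:5]=[N-:7]`. On one side stands C1, a stereocentre that carries a methyl group, a bromine atom and one hydrogen. On the other side stands C9, which carries one hydrogen and the diazo group: N5, bonded to C9, bears the formal positive charge, and the terminal N7 bears the formal negative charge. O8 is double-bonded to C2. The step as drawn is `C[C@H:1](Br)[C:2](=[O:8])[CH:9]=[N+:5]=[N-:7]>>C[C@H:1](Br)[CH:9]=[C:2]=[O:8].[N:5]#[N:7]`. The step drawn here, read from left to right, is a Wolff rearrangement.

One molecule is drawn on the left and two on the right. Among the drawn bonds, one forms and two break. C1-C9 forms and C1-C2 breaks, so that C1, with its methyl group, its bromine atom and its hydrogen, exchanges C2 for C9 as its carbon partner. C9-N5 breaks, which separates N5 and N7 from the carbon skeleton. C2-C9 rises to a double bond. N5-N7, drawn as a double bond on the left, rises to a triple bond. The bromine atom and the methyl group stay on C1 on both sides of the arrow, and the product is drawn with the same sense of chirality at C1, with C9 in the place that C2 held. New in `C[C@H:1](Br)[CH:9]=[C:2]=[O:8]` is the cumulated chain of C9, C2 and O8, a ketene: C9 now bears C1 and its hydrogen, and C2 now bears nothing beyond C9 and O8. The nitrogen atoms form dinitrogen, `[N:5]#[N:7]`.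

Counted from the reactant at its lowest located minimum; in this class one molecule passes through the saddle point; all at B3LYP-D3(BJ)/def2-SVP in the gas phase, the geometries and harmonic frequencies too. The energy that vibrations keep at absolute zero, the zero-point energy, differs between starting point and saddle point: that difference is added. 45.4 kcal/mol in electronic energy, 41.7 kcal/mol with zero-point energy: a correction of -3.7 kcal/mol. Over 104 counted reactions of the class: a median of -3.6 kcal/mol, -3.9 kcal/mol to -3.3 kcal/mol for four in five. For a further reaction of the class: its electronic barrier less 3.6 kcal/mol, margin 0.3 kcal/mol: enough in at least four of five counted reactions. 45.4 kcal/mol less 3.6 kcal/mol leaves 41.8 kcal/mol; computed: 41.7 kcal/mol; the gap, 0.1 kcal/mol, lies inside the margin. B3LYP-D3(BJ)/def2-SVP puts this step's electronic barrier too high: on the same geometries ωB97M-V/def2-TZVP gives 35.2 kcal/mol.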